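`COC[N:3]=[N+:8]=[N-:5].COC(=O)O[CH:1]=[C:6](C)C`

The two reactions differ in a single group, the one on C1 of the alkene: a methoxycarbonyloxy group in one member and a cyanomethyl group in the other. The methoxycarbonyloxy member is drawn as `COC[N:3]=[N+:8]=[N-:5].COC(=O)O[CH:1]=[C:6](C)C>>COC[N:3]1[N:8]=[N:5][C:6](C)(C)[C@@H:1]1OC(=O)OC`, and the cyanomethyl member as `COC[N:3]=[N+:8]=[N-:5].C[C:6](C)=[CH:1]CC#N>>COC[N:3]1[N:8]=[N:5][C:6](C)(C)[C@H:1]1CC#N`. The azide `COC[N:3]=[N+:8]=[N-:5]` is the same in both, with its methoxymethyl group on N3, and in both alkenes C6 carries two methyl groups. Two bonds form in each reaction, N3-C1 and N5-C6, while C1-C6 and N3-N8 each drop to a single bond. Each drawn product holds a ring of five atoms. The varied group therefore sits directly on an atom that gains a bond, and one bond away from C6, the other carbon that gains one.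

Three questions are open. How high is the barrier in each member? Does the change in the group reach the new bond at C1, the new bond at C6, or both? How evenly do the two new bonds progress?

Throughout, the level is ωB97M-V/def2-TZVP//B3LYP-D3(BJ)/def2-SVP in the gas phase, the energies are given in electronic energy and a barrier is counted from the separated molecules, unless something else is named. In the calculation, going from the cyanomethyl member to the methoxycarbonyloxy member lowers the barrier in electronic energy above the separated molecules at ωB97M-V/def2-TZVP//B3LYP-D3(BJ)/def2-SVP in the gas phase by 1.1 kcal/mol, from 20.8 kcal/mol to 19.7 kcal/mol.

For the saddle points, by bond order is meant the Wiberg bond order in the IAO basis, at B3LYP-D3(BJ)/def2-SVP. On the position along the path, the transition state is early in both members. The optimised structure of the methoxycarbonyloxy member has N3-C1 at 2.18 Å and N5-C6 at 2.09 Å at the transition state of the methoxycarbonyloxy member, and that of the cyanomethyl member has N3-C1 at 2.18 Å and N5-C6 at 2.15 Å at the transition state of the cyanomethyl member. The carbon that carries the group is the place to look at next, and there the two members are about the same in the N3-C1 distance and the mean share of their change in bond order that the two forming bonds have made, all at the transition state. The attention then moves one atom along to C6, where N5-C6 at the transition state of the methoxycarbonyloxy member, 2.09 Å, is shorter than that bond at the transition state of the cyanomethyl member, 2.15 Å.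

Each member can also be read on its own. In the methoxycarbonyloxy member, N5-C6 at the transition state of the methoxycarbonyloxy member, 2.09 Å, is shorter than N3-C1, 2.18 Å. In the cyanomethyl member, N3-C1 at the transition state of the cyanomethyl member, 2.18 Å, and N5-C6, 2.15 Å, are about the same. How evenly do the two new bonds progress in each? Computed from the bond orders, the synchronicity at the transition state of the cyanomethyl member, 0.94, is larger than that at the transition state of the methoxycarbonyloxy member, 0.87.

The step ends at the closed ring of five atoms, and for that end point the reaction energy in electronic energy between the separate, relaxed molecules of the two sides at ωB97M-V/def2-TZVP//B3LYP-D3(BJ)/def2-SVP in the gas phase for the methoxycarbonyloxy member, -39.3 kcal/mol, is lower than that for the cyanomethyl member, -34.2 kcal/mol.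

Does the N5-C6 distance at the transition state go along with the barrier in this pair?

In this pair the lower barrier in electronic energy above the separated molecules at ωB97M-V/def2-TZVP//B3LYP-D3(BJ)/def2-SVP in the gas phase goes with the shorter N5-C6 distance at the transition state.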